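`C1[C@@H:5](/C(N)=N/O)N(N=C1c1ccccc1)c1ccccc1.[O:3][N:9]1C(c2c(C1=O)cccc2)=O`

H5-O3 has to form and C5-H5 has to break in the reaction `C1[C@@H:5](/C(N)=N/O)N(N=C1c1ccccc1)c1ccccc1.[O:3][N:9]1C(c2c(C1=O)cccc2)=O>>c1cc(ccc1)C1=NN([C:5](C1)/C(=N/O)N)c1ccccc1.c1cc2c(C([N:9]([OH:3])C2=O)=O)cc1`. In kind, the step is a hydrogen atom transfer to the phthalimide N-oxyl radical. In the substrate, C5 carries H5 and has three other neighbours: the ring nitrogen bearing a phenyl group, a ring methylene carbon, and the side-chain carbon, which bears an amino group and a doubly bonded oxime nitrogen. The ring of the substrate has five atoms, two nitrogens and three carbons, and a second phenyl group stands on the ring carbon of its carbon-nitrogen double bond. In the phthalimide oxyl, O3 is bonded to N9 alone, and N9 is bonded to two carbonyl carbons. In the drawn products, C5 has three bonds and O3 carries both N9 and the former H5. How long are C5-H5 and H5-O3 in the transition state? The calculation shows C5-H5 measuring 1.09 Å in the path's first minimum and lengths of 1.32 Å for H5-O3 and 1.25 Å for C5-H5 at the saddle. The new oxygen-hydrogen bond appears as H5-O3 measuring 0.98 Å at the product end. What of N9-O3, a bond drawn single on both sides? Its computed values are N9-O3 measuring 1.25 Å at the path's start, N9-O3 measuring 1.33 Å at the saddle point and N9-O3 measuring 1.36 Å at the product end. How high does the barrier lie, and where does the step finish? For the energies, the scale is gas-phase electronic energy, from the complex of both partners. Behind the coordinates and energies stands OrbMol v2, which is a neural network potential. The potential imitates ωB97M-V/def2-TZVPD. A small network taught on like steps at the potential's target DFT level corrected each electronic energy. The step faces an 18.1 kcal/mol barrier. Its balance is an energy of reaction of 1.8 kcal/mol from one end of the path to the other, where the products lie together as one complex. Just one starting arrangement and conformer of the partners was followed. Zero-point energy is missing from the electronic energies, and a hydrogen moves in this step.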